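What has to be known before a barrier can be named? The structures, to begin with: `[CH:4]#[C:8]C[C@@H]1[C@H]([C@H]([C@H](n2cnc3c2ncnc3N)O1)O)O.c1(ccc(cc1)C[N:2]=[N+:3]=[N-:7])F>>c1nc2c(c(N)n1)ncn2[C@@H]1O[C@@H]([C@@H](O)[C@H]1O)C[c:8]1[cH:4][n:2]([n:3][n:7]1)Cc1ccc(cc1)F`. As drawn, the step is a cycloaddition of an azide to a terminal alkyne that gives the 1,4-triazole.

The forecaster was shown the drawings, the changing bonds, the method and the questions, but no number. The forecaster reasoned that neither partner was strongly activated. It reasoned that the alkyne carried only an alkyl group. It also reasoned that the benzyl group insulated the azide from the fluorinated ring. The barrier should therefore be close to that of a simple alkyl azide with a simple terminal alkyne. What would that height rest on? The forecaster judged that the cost would lie mainly in bending both the azide and the alkyne and in partly breaking their pi systems.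

Then the bonds. In the drawing two bonds form, C4-N2 and C8-N7. N2 bears the fluorobenzyl group, and C8 bears the methylene link to the sugar. What would a reader of the structures say about their lengths at the saddle point? The forecaster expected both forming bonds to be long and somewhat unequal. N2 should carry more of the electron density that would develop into the ring bond, and it should meet the terminal carbon C4. The forecaster concluded that C4-N2 should be the shorter of the pair. C8-N7 was expected to be the longer because of the substituent at C8.

Each of these claims needs a number to test it, and each number needs its frame. OrbMol v2 (a neural network potential) yielded both energies and geometries. The potential approximates ωB97M-V with def2-TZVPD. Geometries and energies both carry a correction from a small network trained on similar steps at the potential's target DFT level. Barriers count from the isolated molecules, as gas-phase electronic energy.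

What is the overall energy of the step? The drawn reaction comes with a reaction energy of -82.7 kcal/mol between the isolated, relaxed molecules of both sides. And how high is the climb to the transition state? The computation finds an activation barrier of 14.9 kcal/mol. The blind forecast of 20.5 kcal/mol for the barrier was 5.6 kcal/mol too high. The path was followed from one initial conformer.

How far have the bonds changed at that point? A measure has to be defined before that can be asked: GFN2-xTB gave charges and Wiberg bond orders. The two forming bonds show C4-N2 with a bond order of 0.26 in the transition state and C8-N7 with a bond order of 0.27. Beside these stand C4-C8 with a bond order of 2.58, N2-N3 with a bond order of 1.47 and N3-N7 with a bond order of 2.07.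

What remains is the lengths, and a length needs a reference. The computed product has C4-N2 of length 1.35 Å in the path's last minimum and C8-N7 at 1.36 Å in the path's last minimum. What, then, of the saddle point itself? Its geometry has C4-N2 of length 2.13 Å in the transition state. The guess of 2.11 Å for C4-N2 was 0.02 Å too short. And the other new bond? The computed structure shows C8-N7 of length 2.15 Å at the saddle. The guess of 2.27 Å for C8-N7 came out 0.12 Å too long.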